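At the reactant end of the path stand two partners, and the whole change is drawn as `C/[N+:1]([CH2-:7])=[CH:10]/[C:6](C)=[O:3].CC[C:9]#[CH:8]>>CC[C:9]1=[CH:8][CH2:7][N:1](C)[C@@H:10]1[C:6](C)=[O:3]`. The step drawn here, read from left to right, is a 1,3-dipolar cycloaddition of an azomethine ylide to an alkyne. The ylide `C/[N+:1]([CH2-:7])=[CH:10]/[C:6](C)=[O:3]` carries a formal positive charge on N1 and a formal negative charge on C7, its methylene end, which bears two hydrogens. N1 also bears a methyl group and a double bond to C10. C10 bears one hydrogen and the acetyl group, whose carbonyl carbon is C6 and whose oxygen is O3. The alkyne `CC[C:9]#[CH:8]` has a terminal carbon, C8, with one hydrogen, and an internal carbon, C9, which bears the ethyl group.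

Reading the labels across the arrow gives two new bonds: C10-C9 forms and C7-C8 forms. The product `CC[C:9]1=[CH:8][CH2:7][N:1](C)[C@@H:10]1[C:6](C)=[O:3]` contains a ring of five atoms. Its ring members are C7, N1, C10, C9 and C8. C9 and C8, joined by a triple bond in the alkyne, are joined by a double bond in the drawn product. N1 is joined by single bonds to C7 and C10, keeps its methyl group and has lost its formal charge. The acetyl group stays on C10, and the ethyl group stays on C9. The transition state has the s-cis shape: the oxygen of the carbonyl group on C10 lies on the same side of its bond to C10 as the double bond from C10 to N1.

Unless something else is named, an energy here is an electronic energy at B3LYP-D3(BJ)/def2-SVP in the gas phase, and a barrier is counted from the complex of the two partners. Throughout, bond orders are Wiberg bond orders in the IAO basis. Where does the transition state lie?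

The transition state comes at 31% of the stretch of the path in which the bonds change. The atoms to look at there are C10 with C9 and C7 with C8. 31% into the stretch of the path in which the bonds change, the electronic energy at B3LYP-D3(BJ)/def2-SVP in the gas phase stands at 11.3 kcal/mol above the complex of the two partners; C10-C9 is 2.59 Å long (bond order 0.18), C7-C8 is 2.24 Å long (0.31). How high is the barrier? The computed climb comes to a barrier of 11.3 kcal/mol at B3LYP-D3(BJ)/def2-SVP in the gas phase, in electronic energy, above the complex of the two partners. Beside it, the calculation has a barrier of 13.4 kcal/mol at ωB97M-V/def2-TZVP//B3LYP-D3(BJ)/def2-SVP in the gas phase, in electronic energy, above the complex of the two partners. Is the transition state early or late? Early or late is judged here by the bond orders: on average the two forming bonds have come 24% of their way at the transition state (early under 40%, late over 60%), which makes it early; the place on the way, in per cent of the stretch, is a second measure. The path has a single stage.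

The atoms to look at next are again C10 with C9 and C7 with C8. 98% into the stretch of the path in which the bonds change, the electronic energy at B3LYP-D3(BJ)/def2-SVP in the gas phase stands at 43.0 kcal/mol below the complex of the two partners; C10-C9 is 1.65 Å long (bond order 0.90), C7-C8 is 1.54 Å long (1.00). The point at 98% of that stretch is not the path's end: its energy stands 13.5 kcal/mol above the minimum at the product end of the path. The calculation gives a reaction energy of -56.5 kcal/mol at B3LYP-D3(BJ)/def2-SVP in the gas phase, in electronic energy, between the minima at the two ends of the path.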